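How high is the barrier when the two halves of this biaryl turn past each other? Let us put the structure on the board: `[O:9](C)[c:7]1n(-c2ccccc2)n[c:1]([c:3]1-[c:2]1[c:4]2c(s[cH:5]1)ccc[cH:6]2)[CH3:8]`. We have a pyrazole ring whose carbons are C7, C3 and C1, with a phenyl ring on the nitrogen beside C7. At C3 the pyrazole carries a benzothiophene through its carbon C2, which sits in the sulfur ring between C4 and C5. The benzo ring shares C4 with the sulfur ring, and H6 sits on the carbon next to C4. The bond C3-C2 is the one we turn. A neural network potential named OrbMol v2 produced both energies and geometries. Before we look at any numbers, we read the neighbours of that bond. Next to the axis, C1 bears a methyl group, C7 bears a methoxy group, C5 bears a hydrogen and C4 belongs to a fused ring. No bond forms or breaks: this is a biaryl-type turn through the plane. Now we write the open questions on the board. Which atoms have to get past each other on the way through? How far does the angle between the rings travel, and does the bond C3-C2 itself give way? Which contact gets tightest at the top, and does the methoxy group sit still while the rings turn? How tall is the climb from each side, and does the step end where it began? Take the passage first. Going through the plane brings C7 past C5 and C1 past C4. Only this passage was computed, not the one that brings C7 past C4. Next we go through the three points in turn. In the form it leaves the angle between the two ring planes is about 70°, at the saddle point 2°, in the form it reaches about 70°. At the saddle point the torsion C7-C3-C2-C4 comes to 179°. The potential was fitted to ωB97M-V/def2-TZVPD. Now we walk around the molecule. On the edge where C7 faces C5, the closest contact at the saddle point is O9···H5 at 2.14 Å. Where C1 passes C4, H8···H6 closes to 1.96 Å in the transition state. In the form it leaves C3-C2 is 1.47 Å, at the transition state 1.49 Å, in the form it reaches 1.47 Å. In the form it leaves the angle C3-C2-C5 is 125°, at the saddle point 120°, in the form it reaches 125°. O9-C7 turns as well on the way. That gives us the shape at all three points, and we turn to the energies. Barriers start from the starting minimum, in gas-phase electronic energy. The top of the path is a saddle point 9.2 kcal/mol above the start. The path was followed from one initial conformer. The step ends 1.4 kcal/mol above its start, which leaves a barrier of 7.8 kcal/mol for the way back.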